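`N#C[C:8]1=[C:6](Oc2ccccc2)[C@H:7]2O[C@@H:2]1[CH:3]=[CH:4]2`

A cyano group sits on C8 and a phenoxy group on C6 in the step `N#C[C:8]1=[C:6](Oc2ccccc2)[C@H:7]2O[C@@H:2]1[CH:3]=[CH:4]2>>N#C[C:8]#[C:6]Oc1ccccc1.o1[cH:7][cH:4][cH:3][cH:2]1`. As drawn, from left to right, this step is a retro-Diels-Alder loss of an alkyne from a 7-oxanorbornadiene to a furan. The left side holds one bicyclic molecule, `N#C[C:8]1=[C:6](Oc2ccccc2)[C@@H:7]2[CH:4]=[CH:3][C@H:2]1O2`: a six-membered carbon ring spanned by a single oxygen bridge, with two carbon-carbon double bonds drawn in it. C8 and C6 are the carbons of one double bond, which carries both substituents; C3 and C4 are the carbons of the other, and each bears one hydrogen. The oxygen bridge links the two bridgeheads, C2 and C7, which are stereocentres with one hydrogen each. The right side holds two molecules. One is the alkyne `N#C[C:8]#[C:6]Oc1ccccc1`, an open chain that contains C8 and C6, with a benzene ring on the far side of the ether oxygen. The other is furan, `[cH:3]1[cH:4][cH:7]o[cH:2]1`, a five-membered ring made of C2, C3, C4, C7 and the bridge oxygen. C7-C6 and C2-C8 break. Each of these bonds runs from a bridgehead to a carbon of the substituted double bond, and they are the only links between the two fragments. No pair of atoms that is unbonded on the left is bonded on the right, so everything new on the product side lies in bonds already present. C8-C6 rises to a triple bond. C7-C4 rises to a double bond, and so does C3-C2. C4-C3 drops to a single bond. Neither C2 nor C7 is a stereocentre in the furan. The geometries, the harmonic frequencies and the energies all come from one level, B3LYP-D3(BJ)/def2-SVP in the gas phase; throughout this class one molecule becomes two; each reaction energy is the difference between the separate, relaxed molecules of the two sides: what the product side has, less what the reactant side has. This step has an electronic reaction energy of 20.3 kcal/mol; with zero-point energy it stands at 17.4 kcal/mol: a correction of -2.9 kcal/mol. Zero-point energy is what vibrations hold even at absolute zero; where one molecule splits, some of its vibrations turn into translation and rotation of the two parts, which takes from the product side's zero-point energy. Across all classes, over 8,144 computed steps in which one molecule becomes two (none larger than 24 non-hydrogen atoms), the corrections have their median at -3.8 kcal/mol; -5.0 kcal/mol to -2.4 kcal/mol holds four in five; where no class is known, take 3.8 kcal/mol off the electronic reaction energy and keep a margin of 1.4 kcal/mol. Narrowed to this class (242 counted steps) the median correction is -3.8 kcal/mol and four in five fall between -4.4 kcal/mol and -3.0 kcal/mol; this step's own correction lies over that range. The class's rule gives a further step's reaction energy with zero-point energy as its electronic reaction energy less 3.8 kcal/mol, give or take 0.8 kcal/mol (how far that range reaches from its median); what the margin covers is the correction's spread, not the error of a reaction energy. The coarser rule, worked on this step, gives 16.5 kcal/mol where the calculation has 17.4 kcal/mol: 0.9 kcal/mol apart, inside the coarser rule's margin of 1.4 kcal/mol. Worked with the class's median, 20.3 kcal/mol less 3.8 kcal/mol comes to 16.5 kcal/mol, 0.9 kcal/mol from the computed 17.4 kcal/mol, outside the class's margin of 0.8 kcal/mol; the two estimates are equally close.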